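The forecaster could see the drawn structures and the list of bonds that change. It could not see any number from the calculation.

The reaction as drawn is `c1(nc(n[c:6]([Cl:5])c1)N1CCN(CC1)C)-c1ccoc1.C[S-:9]>>c1[c:6](nc(N2CCN(C)CC2)nc1-c1ccoc1)[S:9]C.[Cl-:5]`.

The drawing shows an attack of an anion at a halogen-bearing aromatic carbon.

What do the structures hold? The ring that carries C6 has six atoms, two of them nitrogen. C6 bears Cl5 on the left of the arrow. A piperazine ring with a methyl group on its far nitrogen and a furan ring stand on two other carbons of that ring. The methanethiolate carries its negative charge on S9. On the right S9 sits on C6 and Cl5 stands alone as chloride, so C6-S9 forms and C6-Cl5 breaks.

What should such a step cost? The forecaster reasoned that negative charge entering the ring could be stored on both ring nitrogens, which should make C6 a reasonably good site of attack. The forecaster argued that the piperazine nitrogen would push electron density into the ring and raise the barrier. The forecaster judged that the furan ring would be only a weak conjugating group. The forecaster reasoned that the contact of the two partners would stabilise the reactant side and add to the barrier.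

What should the transition state look like? The forecaster reasoned that a soft thiolate would gain less from addition than a hard alkoxide, and it expected chloride to be a good leaving group. The forecaster pictured a single transition state with sulfur largely bonded and chlorine beginning to leave. The forecaster expected C6-S9 to be stretched there and C6-Cl5 to be appreciably elongated, since it assumed that loss of chloride was coupled to the attack.

How high is the barrier? Energies and coordinates rest on a neural network potential, OrbMol v2. Here counting starts at the two partners' complex, with gas-phase electronic energy. The calculation yields a 7.1 kcal/mol barrier. The blind guess of 14.0 kcal/mol for the barrier proved 6.9 kcal/mol too high. Just one starting arrangement and conformer of the partners was followed.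

How do the two sides of the step compare in energy? The step comes with a -34.3 kcal/mol reaction energy from one end of the path to the other, the products lying together as one complex.

How far have the two bonds changed at the transition state? GFN2-xTB gave both the charges and the Wiberg bond orders.

Take the bond to sulfur. The product has C6-S9 measuring 1.76 Å at the product end. The computed saddle point has C6-S9 with a bond order of 0.28 in the transition state and a C6-S9 distance of 2.59 Å at the transition state. The guess of 2.22 Å for C6-S9 lay 0.37 Å too short.

What of the bond to chlorine? The reactant shows C6-Cl5 at 1.75 Å at the path's start. The saddle point has C6-Cl5 with a bond order of 0.92 at the saddle and a C6-Cl5 distance of 1.77 Å in the transition state. The forecast of 2.02 Å for C6-Cl5 proved 0.25 Å too long. The potential was trained to match ωB97M-V/def2-TZVPD. To agree with DFT on similar steps, the energy of the saddle point was lowered by three tenths of a kcal/mol.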